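For the step `C[C:1]1(C)[C:6](=O)[O:4][C@H:9]1c1ccc(Br)cc1>>C[C:1](C)=[CH:9]c1ccc(Br)cc1.O=[C:6]=[O:4]`, how high is the barrier, and how do the ring bonds change along the path?

The bromophenyl ring sits on C9, which also bears one hydrogen. Two methyl groups sit on C1. C6 is the carbonyl carbon, joined to C1 and to the ring oxygen O4, and O4 is joined to C9. The reactant holds a four-membered ring. As drawn, C1-C6 and C9-O4 break, C1-C9 rises to a double bond, and O4-C6 rises to a double bond in the carbon dioxide that leaves. The other fragment keeps the bromophenyl ring on C9 and the two methyl groups on C1. As drawn, from left to right, this step is a loss of carbon dioxide from a beta-lactone ([2+2] cycloreversion to an alkene).

From these structures one would expect the two ring bonds to break out of step. The forecaster reasoned that the bromophenyl ring would delocalize positive character on the benzylic carbon as the carbon-oxygen bond loosened. It reasoned that the departing oxygen would sit on a carboxylate-like fragment. The forecaster argued that the two methyl groups would stabilize the incipient double bond. The forecaster concluded that C9-O4 would change earlier than C1-C6. The forecaster thought that assistance from the aryl group and the two methyl groups would lower the barrier. The forecaster judged that a considerable release of energy and partial bond cleavage would give a central transition state. The forecaster expected no intermediate well on the descent from the saddle point and thus a path in one stage.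

From here on, energies are given in electronic energy at B3LYP-D3(BJ)/def2-SVP in the gas phase, unless something else is named, and a barrier is counted from the minimum at the reactant end of the path. For the bonds, charges are IAO charges and bond orders are Wiberg bond orders in the IAO basis.

On the climb the bond to look at is C9-O4, with C1-C6 beside it. At 24% of the stretch of the path in which the bonds change the electronic energy at B3LYP-D3(BJ)/def2-SVP in the gas phase is 24.0 kcal/mol above the minimum at the reactant end of the path, with C1-C6 at 1.53 Å (bond order 0.88), C9-O4 at 1.92 Å (0.62).

At the transition state the bonds to compare are again C1-C6 and C9-O4. At 57% of that stretch the energy is 37.0 kcal/mol, with C1-C6 at 1.73 Å (bond order 0.60), C9-O4 at 2.24 Å (0.16).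

How high is that saddle point? It stands at a barrier of 37.0 kcal/mol in electronic energy above the minimum at the reactant end of the path at B3LYP-D3(BJ)/def2-SVP in the gas phase. Beside it stands a barrier of 44.1 kcal/mol in electronic energy above the minimum at the reactant end of the path at ωB97M-V/def2-TZVP//B3LYP-D3(BJ)/def2-SVP in the gas phase. The blind forecast of 33.0 kcal/mol for the barrier in electronic energy above the minimum at the reactant end of the path at B3LYP-D3(BJ)/def2-SVP in the gas phase lies 4.0 kcal/mol under the calculated value.

Where does the transition state lie? The transition state comes at 57% of the stretch of the path in which the bonds change. The blind forecast that the transition state would be central holds: judged by how far the bond changes have come, the transition state is central.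

Do C9-O4 and C1-C6 change together or one after the other? The forecast that C9-O4 would change before C1-C6 along the path holds: along the path C1-C6 lags behind C9-O4. In figures, C9-O4 is half changed at 39% of the stretch of the path in which the bonds change, and C1-C6 is half changed at 64% of that stretch.

Concerning the shape of the path, the blind forecast that the path would run in one stage holds: the path has a single stage.

At 57% of the stretch of the path in which the bonds change the path is not yet at its end: the energy there lies 52.9 kcal/mol above the minimum at the product end of the path. The calculation gives a -15.9 kcal/mol reaction energy in electronic energy between the minima at the two ends of the path at B3LYP-D3(BJ)/def2-SVP in the gas phase.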